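I read the drawing first. The reaction is `FC(F)(F)c1cccc([CH2:9][OH:8])c1.C[C:1](CF)=[O:7]>>FC(F)(F)c1cccc([CH:9]=[O:8])c1.C[C@@H:1](CF)[OH:7]`. C9 sits on a benzene ring that also carries a trifluoromethyl group. C9 bears H9 and O8, and O8 bears H8. On the other partner, C1 bears O7 by a double bond, a methyl group and a fluoromethyl group. I commit to the list of bonds. H9-C9 breaks. O8-H8 breaks. H9-C1 forms. H8-O7 forms. C9-O8 rises to a double bond. C1-O7 drops to a single bond.

As drawn, from left to right, this step is an uncatalysed transfer of two hydrogens from an alcohol to a carbonyl group.

Now I take up what a forecaster expected from these structures alone. The forecaster reasoned that both hydrogens would move through one cyclic arrangement. It expected one transition state and no intermediate, so the path should run in one stage. The forecaster argued that a proton moving between two oxygens should be cheap. It assumed that the starting complex would already place H8 close to O7. So it expected H8-O7 to change before H9-C9. The forecaster judged that the fluorinated carbonyl partner would offset the cost of forming the new carbonyl group, so the step should be close to thermoneutral. It expected the transition state to be central. The forecaster thought the trifluoromethyl group would make C9 a reluctant hydride source, so the shift of H9 should be the costly part. It reasoned that the missing catalyst would push the barrier up.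

I go to the calculation now, and I walk the path from the reactant end. Unless something else is named, barriers are counted from the complex of the two partners and given in electronic energy, in the gas phase, at B3LYP-D3(BJ)/def2-SVP. By bond order is meant the Wiberg bond order in the IAO basis. Where does the transition state lie? 49% of the stretch of the path in which the bonds change lies before the transition state. At that point I watch H9 between C9 and C1, and H8 between O8 and O7. 49% into the stretch of the path in which the bonds change, the electronic energy at B3LYP-D3(BJ)/def2-SVP in the gas phase stands at 30.7 kcal/mol above the complex of the two partners; H9-C1 is 1.34 Å long (bond order 0.44), H8-O7 is 1.20 Å long (0.43), H9-C9 is 1.34 Å long (0.47), O8-H8 is 1.19 Å long (0.45). The blind forecast that the transition state would be central holds: judged by how far the bond changes have come at the transition state, 49% on average (under 40% early, over 60% late), the transition state is central; the per cent of the stretch says where it lies on the way, which is another measure.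

How high is the climb to it? The climb comes out as a barrier of 35.8 kcal/mol above the complex of the two partners, in electronic energy at ωB97M-V/def2-TZVP//B3LYP-D3(BJ)/def2-SVP in the gas phase. Beside it stands a barrier of 30.7 kcal/mol above the complex of the two partners, in electronic energy at B3LYP-D3(BJ)/def2-SVP in the gas phase. The blind forecast of 40.0 kcal/mol for the barrier in electronic energy above the complex of the two partners at B3LYP-D3(BJ)/def2-SVP in the gas phase came out 9.3 kcal/mol too high.

Do the bonds change together or one after the other? The blind forecast that H8-O7 would change before H9-C9 along the path stays open: the calculation does not settle it. I check each drawn bond on its own. H8-O7 reaches half of its change at 49% of the stretch of the path in which the bonds change, and H9-C9 reaches half of its change at 49% of that stretch. H9-C1 reaches half of its change at 50% of that stretch, and O8-H8 reaches half of its change at 49% of that stretch.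

How many stages does the path have? The blind forecast that the path would run in one stage holds: the path runs in one stage.

Next I look at the pair H9-C1 and H8-O7 once more. 73% into the stretch of the path in which the bonds change, the electronic energy at B3LYP-D3(BJ)/def2-SVP in the gas phase stands at 18.9 kcal/mol above the complex of the two partners; H9-C1 is 1.12 Å long (bond order 0.79), H8-O7 is 0.99 Å long (0.72), H9-C9 is 1.65 Å long (0.13), O8-H8 is 1.52 Å long (0.15). From the point at 73% of that stretch the energy has 18.8 kcal/mol yet to fall to the minimum at the product end of the path. The calculation gives a reaction energy of 0.1 kcal/mol between the minima at the two ends of the path, in electronic energy at B3LYP-D3(BJ)/def2-SVP in the gas phase.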